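`C=[C:6](C)[CH3:3].N[NH2:7]`

Drawing first: C6 is the inner alkene carbon and carries no hydrogen; its neighbours are a methylene end through the double bond and two methyl groups, and one of those methyl carbons is C3. N7 is a nitrogen with an amino group beside it and two hydrogens on it, and one of those hydrogens is H7. The step as drawn: `C=[C:6](C)[CH3:3].N[NH2:7]>>C=[C:6](C)[NH:7]N.[CH4:3]`. A carbon-hydrogen bond forms, a carbon-nitrogen bond forms, a carbon-carbon bond breaks and a hydrogen-nitrogen bond breaks: this step and the other members of its class, steps that start from two molecules, taken from a public data set and computed anew, share this pattern of bonds. The class takes in which changing bonds share an atom and leaves out all else in a structure; in size the members go up to 10 non-hydrogen atoms.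

The two molecules are isobutene, `C=[C:6](C)[CH3:3]`, and hydrazine, `N[NH2:7]`. Neither has a ring or a formal charge as drawn. On the alkene side, the reacting bond is the single bond between C6 and its methyl carbon: C3-C6 breaks. On the hydrazine side, N7-H7 breaks. The two fragments then exchange partners: C3-H7 forms and C6-N7 forms. At the saddle point the reacting atoms form a ring of four atoms, with C6 joined to C3 and N7, and H7 standing between C3 and N7. New in the products are two bonds. C3 now bears the former H7 beside its three hydrogens, which makes it methane, `C`. In `C=[C:6](C)[NH:7]N`, C6 now bears N7, and N7 bears C6, the amino group and one hydrogen.

Both barriers count from the separated molecules, at B3LYP-D3(BJ)/def2-SVP in the gas phase, with geometries and harmonic frequencies of that level; in this class two molecules meet at the saddle point. At absolute zero the vibrations still hold energy, the zero-point energy; its change up to the saddle point corrects the electronic barrier. The electronic barrier of this step, 74.9 kcal/mol, becomes 73.7 kcal/mol with zero-point energy: the correction amounts to -1.2 kcal/mol. Among 88 steps of this class the correction runs from -2.9 kcal/mol to -0.5 kcal/mol in four cases of five, with -1.9 kcal/mol as its median; the step told here lies inside that range. An estimate for a further step of the class: its electronic barrier with 1.9 kcal/mol taken off, give or take 1.4 kcal/mol; at least four counted steps in five bear that out. On this step the rule predicts 73.0 kcal/mol, the calculation finds 73.7 kcal/mol, 0.7 kcal/mol away, inside the margin. B3LYP-D3(BJ)/def2-SVP puts this step's electronic barrier too low: on the same geometries ωB97M-V/def2-TZVP gives 82.1 kcal/mol.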